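In `CO[C:4]([CH-:10][N+:6](C)=[CH2:9])=[C:1](C)[CH3:8]>>CO/[C:4](=[CH:10]/[N:6](C)[CH3:9])[C:1](C)=[CH2:8]`, the bond H8-C9 has to be made and the bond H8-C8 broken.

As drawn, from left to right, this step is a [1,6] shift of hydrogen from a methyl group, cis to the dipole on the far carbon of the vinyl group, to the methylene end of a vinyl azomethine ylide, giving an N-methyl-1-aminodiene.

What stands at each end of the shift in the reactant? H8 is bonded to C8, one of the two methyl carbons on C1. C1 is double-bonded to C4, and C4 carries a methoxy group and C10. C10 bears one hydrogen and the formal negative charge, and it is bonded to N6. N6 bears the formal positive charge, a methyl group and a double bond to C9, the methylene carbon that receives H8.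

Which other bonds change between the two drawings? C8-C1 rises to a double bond and C1-C4 drops to a single bond. C4-C10 rises to a double bond and N6-C9 drops to a single bond.

What is new in the product? C9 is now a methyl carbon on N6, C8 is a terminal methylene carbon on C1, and the molecule carries no formal charge.

Gas phase, electronic energies, barriers from the reactant at its lowest located minimum; the geometries come from B3LYP-D3(BJ)/def2-SVP.

This step's barrier reads 11.7 kcal/mol at M06-2X/def2-TZVP and 11.0 kcal/mol at ωB97M-V/def2-TZVP, a move by -0.7 kcal/mol. The median move among 127 steps of its class computed alike is -0.6 kcal/mol; eight of ten moves range from -1.2 kcal/mol to 0.0 kcal/mol: this step lies inside that span. Take what M06-2X/def2-TZVP gives for the barrier of a next step computed alike, add the class's median, and the result estimates the ωB97M-V/def2-TZVP barrier within an allowance of 0.6 kcal/mol: among the steps counted the allowance covered eight of ten or more. Before anything is added, this step's two barriers stand 0.7 kcal/mol apart; the sum comes to 11.1 kcal/mol with the median, 0.1 kcal/mol away: within the allowance. This step is itself among the 127 steps counted.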